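`C=[CH:7][CH2:3][NH:4]CO>>[H]/[C-:3]=[NH+:4]/CO.C=[CH2:7]` and `C=C1C[N:2](C)[CH2:5]O1>>C=C1C[N@@H+:2](C)[CH-:5]O1` are the first reaction and the second reaction of this paragraph; they share no molecule. The first reaction starts from a single open-chain molecule, `C=[CH:7][CH2:3][NH:4]CO`. It is a secondary amine whose nitrogen, N4, carries one hydrogen and two carbon groups. One group is a hydroxymethyl group, a methylene carbon that bears a hydroxyl group. The other is an allyl group: the methylene carbon C3 is bonded to N4 on one side and to the vinyl carbon C7 on the other, and C7 is joined by a double bond to a terminal methylene carbon. H3 is one of the two hydrogens on C3. Four bonds change. C3-H3 breaks, C7-H3 forms, C3-C7 breaks, and C3-N4 rises to a double bond. The hydrogen moves between two carbons that are neighbours at the start and are parted at the end. At the saddle point three of the four named atoms form a ring, and a bond that changes lies outside it. Two molecules come out. One is ethene, `C=[CH2:7]`, in which C7 holds the former H3 and keeps its double bond to the former terminal carbon. The other is `[H]/[C-:3]=[NH+:4]/CO`: C3 keeps one hydrogen, carries a formal negative charge and is doubly bonded to N4, which carries a formal positive charge and still holds its hydrogen and the hydroxymethyl group. The hydroxyl group and the carbon-carbon double bond are drawn the same on both sides. How high is the barrier to this fragmentation in each kind of energy? Each barrier is counted from the minimum at the reactant end of the path; all stand at ωB97M-V/def2-TZVP on geometries from B3LYP-D3(BJ)/def2-SVP in the gas phase. Zero-point and thermal terms come from the frequencies at B3LYP-D3(BJ)/def2-SVP, at 298.15 K. For the first reaction, in kcal/mol: 81.0 in electronic energy, 76.1 with zero-point energy, 76.6 as an enthalpy, 75.3 as a free energy (harmonic, 1 atm), 75.6 as a free energy (low modes after Grimme, 1 M).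

The second reaction also starts from one molecule, `C=C1C[N:2](C)[CH2:5]O1`. The molecule is a five-membered ring made of one oxygen, one nitrogen and three carbons. The ring nitrogen N2 is a tertiary amine centre with a methyl group outside the ring. C5 is the ring methylene carbon between N2 and the ring oxygen, and H5 is one of its two hydrogens. On the other side of the oxygen stands a ring carbon with an exocyclic methylene group, and a further ring methylene carbon joins that carbon to N2. Two bonds change: C5-H5 breaks and N2-H5 forms. The hydrogen moves from a carbon to the nitrogen next to it, and these two atoms stay bonded. The product, `C=C1C[N@@H+:2](C)[CH-:5]O1`, has the same ring and the same groups: N2 now has four bonds, holds the former H5 and carries a formal positive charge, while C5 keeps one hydrogen and carries a formal negative charge. N2 is drawn as a stereocentre in the product. No atom leaves the molecule. What does the calculation find for this hydrogen shift? The barrier of the second reaction, kind by kind, in kcal/mol: 81.4 (electronic energy), 77.6 (with zero-point energy), 77.8 (enthalpy), 77.2 (free energy, harmonic, 1 atm), 77.3 (free energy, low modes after Grimme, 1 M).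

Read off the drawings, the two reactions are alike in several points. In each, a hydrogen leaves a carbon that is bonded to an amine nitrogen, and in each the product is drawn with a negative carbon beside a positive nitrogen. Each starting molecule holds one oxygen, one nitrogen and one carbon-carbon double bond that is drawn unchanged. They differ in where the hydrogen goes, to a carbon in the first reaction and to the nitrogen in the second. They differ in the carbon-carbon single bond that breaks in the first reaction and has no counterpart in the second. They differ in the carbon-nitrogen bond next to the negative carbon, drawn double at the end of the first reaction and single throughout the second, and in the skeleton, an open chain in one and a ring in the other. On the count of molecules and on hydrogen, the first reaction's one reactant molecule ends as two molecules, the second reaction's stays one; in both a hydrogen is among the atoms whose bonds form or break. What does zero-point energy do to each barrier? Zero-point energy shifts the first reaction's barrier by -4.9 kcal/mol and the second reaction's by -3.8 kcal/mol; 1.1 kcal/mol lies between the two steps, and the lower one is the first reaction's. And the step from enthalpy to free energy? Going from enthalpy to free energy (harmonic, 1 atm) moves the first reaction's barrier by -1.3 kcal/mol and the second's by -0.6 kcal/mol: about the same step in both. Where do the two zero-point steps stand among other computed reactions of their kind? The first reaction's zero-point step, -4.9 kcal/mol, lies between the first and the last tenth of the 1,588 computed reactions in which one molecule ends as more: median -4.2 kcal/mol, first and last tenth -6.1 kcal/mol and -2.3 kcal/mol. Among the 5,363 computed reactions in which one molecule stays one the zero-point step has a median of -2.2 kcal/mol and its first and last tenth at -3.9 kcal/mol and -0.9 kcal/mol: the second reaction's, -3.8 kcal/mol, lies between these two tenths. What does the change of standard state in the fifth kind of energy do? A move of the standard state from 1 atm to 1 M changes neither free-energy barrier: one species goes in and one saddle point comes out in each reaction. How do the two barriers stand to each other at the two ends of the series? In the calculation, in electronic energy the two barriers lie within 1.0 kcal/mol of each other; in free energy (low modes after Grimme, 1 M) the second reaction's is the higher by 1.7 kcal/mol. Finally, the zero-point step is the lower for the reaction whose molecule ends as more, as in 73 of 100 pairs of this kind.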